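`[BH3-:7][NH3+:2].C[N:8]=[CH2:4]`

Four bonds carry this step. H2-N8 forms and H7-C4 forms, while H2-N2 breaks and B7-H7 breaks. The reactants are `[BH3-:7][NH3+:2]` and `C[N:8]=[CH2:4]`, and the products are `[BH2:7][NH2:2]` and `C[NH:8][CH3:4]`.

What do the drawn structures say about these atoms? In the boron partner, H7 sits on the formally negative B7 and H2 sits on the formally positive N2, and these two atoms are bonded to each other. In the other partner, C4 and N8 share a double bond. H7 goes to C4 and H2 goes to N8. C4-N8 drops to a single bond in the amine that results. Both formal charges are gone in the boron product.

How high is the saddle point of this double hydrogen transfer? A barrier is a number only once its terms are fixed. For everything below, barriers are counted from the separated molecules; unless something else is named they are given in electronic energy, in the gas phase, at ωB97M-V/def2-TZVP//B3LYP-D3(BJ)/def2-SVP.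

On those terms the calculation gives a barrier of 12.2 kcal/mol in electronic energy above the separated molecules at ωB97M-V/def2-TZVP//B3LYP-D3(BJ)/def2-SVP in the gas phase.

What do the same geometries give when the energy is evaluated by other methods? Side by side, the barrier in electronic energy above the separated molecules in the gas phase, always with the saddle point and the minima on both sides as optimised at B3LYP-D3(BJ)/def2-SVP, comes to 4.1 kcal/mol at B3LYP-D3(BJ)/def2-SVP, 8.6 kcal/mol at B3LYP-D3(BJ)/def2-TZVP, 9.7 kcal/mol at ωB97X-D/6-311+G(d,p), 10.6 kcal/mol at ωB97X-D/def2-TZVP and 12.2 kcal/mol at ωB97M-V/def2-TZVP.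

How does each stand against the method that optimised the structures? Keeping the functional and changing the basis comes first: set against B3LYP-D3(BJ)/def2-SVP, B3LYP-D3(BJ)/def2-TZVP//B3LYP-D3(BJ)/def2-SVP raises the barrier, counted from the separated molecules, by 4.5 kcal/mol, both in electronic energy in the gas phase.

Next comes a change of functional. Set against B3LYP-D3(BJ)/def2-SVP, ωB97X-D/6-311+G(d,p)//B3LYP-D3(BJ)/def2-SVP raises the barrier, counted from the separated molecules, by 5.6 kcal/mol, both in electronic energy in the gas phase.

What of that functional with the other basis? Set against B3LYP-D3(BJ)/def2-SVP, ωB97X-D/def2-TZVP//B3LYP-D3(BJ)/def2-SVP raises the barrier, counted from the separated molecules, by 6.5 kcal/mol, both in electronic energy in the gas phase.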